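The forecaster in this case could see the structures, the bonds that change, the level and the medium, and it could see no number of the calculation. The reaction as drawn is `C(Oc1cc(c[n:8]c1)C#Cc1cc(F)cc(c1)C)[C@@H]1CCN1.[CH2:5]([Br:9])c1ccc(F)cc1>>c1c(ccc(F)c1)[CH2:5][n+:8]1cc(cc(OC[C@H]2NCC2)c1)C#Cc1cc(cc(F)c1)C.[Br-:9]`. The step is a displacement of halide from an alkyl halide by a pyridine-type ring nitrogen. N8 is the ring nitrogen of the substrate, and C5 is the methylene carbon of the fluorobenzyl bromide, bonded to Br9. In the products N8 carries C5 and a positive formal charge, and Br9 is a bromide anion. N8-C5 forms and C5-Br9 breaks.

The forecaster reasoned that the lone pair on N8 would attack C5 from the rear while bromide left. It reasoned that two neutral partners would become a cation and an anion, with only their mutual attraction to offset the charge separation. It argued that this separation should raise the barrier. The forecaster expected the aromatic ring beside C5 to lower the barrier relative to a simple methyl halide. It pictured a more cation-like C5 at the saddle. The para fluorine on that ring should have little net effect. The forecaster thought that the alkoxy and alkynyl groups would make N8 a somewhat poorer donor and raise the barrier slightly. It assumed that the azetidine nitrogen-hydrogen group would give little specific help to the departing bromide. The forecaster expected the free energy barrier to lie close to or slightly above the electronic one. It expected C5-Br9 to be stretched beyond its normal length and N8-C5 to be moderately longer than the final bond.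

OrbMol v2 (a neural network potential) yielded the energies and structures. Gas-phase free energy (low modes after Grimme, 1 atm and 298 K) is meant, counted from the complex of both partners, unless said otherwise. The step comes out with a 34.7 kcal/mol barrier, and the blind forecast of 23.0 kcal/mol for the barrier turned out 11.7 kcal/mol too low. The barrier is that of a single initial conformer.

The saddle point itself comes next. Charges and Wiberg bond orders come from GFN2-xTB. The calculation assigns a bond order of 0.37 for N8-C5 at the saddle and a bond order of 0.43 for C5-Br9. Between the two partners, the substrate has given up charge at the transition state, and the fluorobenzyl bromide has taken up charge at the saddle point.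

The bond being made shows N8-C5 of length 1.50 Å at the path's end and an N8-C5 distance of 1.93 Å at the saddle point. The guess of 2.08 Å for N8-C5 ended up 0.15 Å too long. The other bond shows C5-Br9 at 1.96 Å at the reactant end and a C5-Br9 distance of 2.59 Å at the saddle. The guess of 2.55 Å for C5-Br9 proved 0.04 Å too short. The potential was trained to match ωB97M-V/def2-TZVPD.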